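Begin with the drawing: `c1ccc([C:5]#[N+:8][S-:9])cc1.CCO[C:2]#[CH:7]>>CCO[c:2]1[s:9][n:8][c:5](-c2ccccc2)[cH:7]1`. In the left-hand molecule a phenyl ring sits on C5. C5 is triply bonded to N8, N8 carries the formal positive charge, and N8 is joined to S9, which carries the formal negative charge. In the second molecule an ethoxy group sits on C2 through its oxygen, C2 is triply bonded to C7, and C7 bears a single hydrogen, so C7 is the open end of the alkyne.

The right-hand side shows one ring of five atoms. Going round it, one meets S9, N8, C5, C7 and C2, and then S9 again. The phenyl ring stays on C5, the ethoxy group stays on C2, and the hydrogen stays on C7. Two bonds form, C5-C7 and S9-C2, and each joins an end of one molecule to an end of the other. C5-N8 and C7-C2, both triple as drawn on the left, stand inside the ring on the right.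

As drawn, from left to right, this step is a 1,3-dipolar cycloaddition of a nitrile sulfide to an alkyne.

The path itself comes next, and two conventions go with it. Here the level is B3LYP-D3(BJ)/def2-SVP in the gas phase, energies are told in electronic energy and a barrier is measured from the complex of the two partners, save where something else is named. By bond order is meant the Wiberg bond order in the IAO basis.

The new bonds join C5 to C7 and S9 to C2, so the path can be followed by watching these four atoms. Where on that path does the transition state lie? 22% of the stretch of the path in which the bonds change lies before the transition state.

What do C5-C7 and S9-C2 look like at that place? At 22% of the stretch of the path in which the bonds change, the electronic energy at B3LYP-D3(BJ)/def2-SVP in the gas phase is 16.7 kcal/mol above the complex of the two partners, with C5-C7 at 2.33 Å (bond order 0.22), S9-C2 at 2.72 Å (0.20).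

How high is the barrier? The climb comes out as a barrier of 16.7 kcal/mol at B3LYP-D3(BJ)/def2-SVP in the gas phase, in electronic energy, above the complex of the two partners. Beside it stands a barrier of 18.5 kcal/mol at ωB97M-V/def2-TZVP//B3LYP-D3(BJ)/def2-SVP in the gas phase, in electronic energy, above the complex of the two partners.

How far have the two forming bonds come at the transition state, counted in bond order? At the transition state the two forming bonds stand, on average, at 18% of their change in bond order; under 40% counts as early and over 60% as late, so it is early; the per cent of the stretch measures something else, the place on the way.

The path runs in one stage. Along it the phenyl ring stays on C5 and the ethoxy group stays on C2. Where do C5-C7 and S9-C2 stand towards the close of the stretch in which the bonds change? At 98% of the stretch of the path in which the bonds change, the electronic energy at B3LYP-D3(BJ)/def2-SVP in the gas phase is 61.0 kcal/mol below the complex of the two partners, with C5-C7 at 1.48 Å (bond order 1.19), S9-C2 at 1.89 Å (1.04). The point at 98% of that stretch is not the path's end: its energy stands 15.8 kcal/mol above the minimum at the product end of the path. The calculation gives a reaction energy of -76.8 kcal/mol at B3LYP-D3(BJ)/def2-SVP in the gas phase, in electronic energy, between the minima at the two ends of the path. With the geometries unchanged, a better level, ωB97M-V/def2-TZVP, gives this step a reaction energy of -84.9 kcal/mol.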